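The forecaster looked at one drawn reaction and asked what its ring would give up. The reaction is `[cH:6]1[c:7](C(N)=O)nn(-c2ccc(nn2)NCC2(CCC2)c2ncccc2F)[cH:5]1.[CH3:1]>>[C@@H:6]1([C:7](=NN(c2ccc(NCC3(CCC3)c3ncccc3F)nn2)[CH:5]1)C(N)=O)[CH3:1]`. What happens here is an attack of a small carbon radical on a ring carbon of a five-membered aromatic ring.

The forecaster reasoned that attack at C6 would push this carbon toward a tetrahedral shape and break the conjugation of the ring. What would that cost? The forecaster judged the lost conjugation to be the main price. It assumed a ring somewhat less aromatic than benzene. It reasoned that the electronic barrier should lie near or slightly above that of methyl addition to an ordinary arene.

Does the site itself help or hinder? The forecaster judged C6 to be the electron-rich site of the ring, and it reasoned that a mildly nucleophilic methyl radical would not favour that site. The carboxamide group on C7 and the pyridazine on nitrogen should partly offset this by lowering the ring's acceptor orbitals.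

What of the new radical? The forecaster expected the unpaired electron to sit on C5 beside the ring nitrogen. It expected some stabilization from that nitrogen's lone pair, but it reasoned that other groups would share the lone pair.

One more charge has to be counted. The forecaster reasoned that bringing two species together would cost free energy through lost translational and rotational entropy. It inferred its barrier from these two costs.

How close must the two carbons come at the transition state? The forecaster expected an early transition state for an exergonic or near-thermoneutral methyl addition. It reasoned that the forming bond should therefore be long.

Each of these claims needs a number, and each number needs a stated basis: counting starts at the separated molecules, with gas-phase free energy (Grimme's treatment of low modes, 298 K, 1 atm). The source of both energies and geometries is OrbMol v2, a neural network potential.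

What separates the two sides of the step? The computation finds a 1.3 kcal/mol reaction energy, between the isolated, relaxed molecules of both sides. And how high is the climb between them? The computed answer is a barrier of 22.2 kcal/mol. The blind forecast of 19.5 kcal/mol for the barrier was 2.7 kcal/mol too low. The barrier belongs to one starting conformer.

Next, what happens to the ring bonds around the attacked carbon? The optimised structures show C6-C5 of length 1.37 Å at the reactant end of the path, C6-C5 at 1.40 Å in the transition structure and C6-C5 at 1.49 Å at the path's product end. The other ring bond at that carbon shows a C7-C6 length of 1.41 Å at the start of the path, C7-C6 at 1.44 Å at the transition state and C7-C6 at 1.51 Å at the product end.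

One length remains to be checked, that of the new bond. In the calculation we find a C6-C1 separation of 1.54 Å in the path's last minimum and C6-C1 at 2.12 Å in the transition structure. The guess of 2.27 Å for C6-C1 ended up 0.15 Å too long. The potential mimics ωB97M-V/def2-TZVPD. To agree with DFT on like steps, the energy of the separated reactants was raised by four tenths of a kcal/mol.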